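`CC(=O)c1ccc([C:6](=O)[O:8]/[CH:5]=[CH:1]\[C:2](C)=[O:7])cc1>>CC(=O)c1ccc([C:6](=O)[O:7]/[C:2](C)=[CH:1]\[CH:5]=[O:8])cc1`

`COC[C:6](=O)[O:8]/[CH:5]=[CH:1]\[C:2](C)=[O:7]>>COC[C:6](=O)[O:7]/[C:2](C)=[CH:1]\[CH:5]=[O:8]`

Each of the two reactions drawn here, read from left to right, is a 1,5-shift of an acyl group between the two oxygens of an enol ester of a 1,3-dicarbonyl compound.

The single change between the two structures is the group on C6: a 4-acetylphenyl group in the 4-acetylphenyl member, a methoxymethyl group in the methoxymethyl member. Everything else in the two drawings is shared. C6 is the acyl carbon, with a doubly bonded oxygen of its own that carries no label. Reading the chain in either reactant: O8 sits on C5, C5 is double-bonded to C1, C1 is single-bonded to C2, and C2 carries a methyl group and is double-bonded to O7. So each reactant is an ester whose oxygen O8 belongs to an enol unit, with a methyl ketone at the other end of the chain. In the 4-acetylphenyl member, C6 carries a benzene ring with an acetyl group para to C6; that acetyl group is a separate ketone, outside the labelled atoms. In the methoxymethyl member, C6 carries a methylene bonded to a methoxy oxygen. In both reactions O7-C6 forms and O8-C6 breaks. Along the chain, C2-C1 and C5-O8 each rise to a double bond, while C1-C5 and O7-C2 each drop to a single bond. The varied group is bonded directly to C6, the atom that gains one bond and loses another. Each product is again an ester of the same acid, now through O7: an enol ester with the methyl group on C2 and an aldehyde at C5, with O8 as its oxygen.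

No lower barrier is named where the two lie within 1.0 kcal/mol; the kind of energy and the level stay the same throughout: electronic energy, at B3LYP-D3(BJ)/def2-SVP; both members' barriers are counted from the reactant at its lowest located minimum; no structure is optimised anew in the solvent model: the geometries are the gas-phase ones. The barriers in the gas phase are 18.9 kcal/mol for the 4-acetylphenyl member and 14.0 kcal/mol for the methoxymethyl member; the methoxymethyl member's is the lower by 4.9 kcal/mol. In a conductor-like polarizable continuum model of acetonitrile, the 4-acetylphenyl member has a barrier of 18.4 kcal/mol and the methoxymethyl member one of 14.5 kcal/mol; the methoxymethyl member's is the lower by 3.9 kcal/mol. From the gas phase to the conductor-like model of acetonitrile the 4-acetylphenyl member's barrier moves by -0.5 kcal/mol and the methoxymethyl member's by +0.5 kcal/mol; with its sign, as the methoxymethyl member's barrier less the 4-acetylphenyl member's, the gap reads -4.9 kcal/mol and then -3.9 kcal/mol: a move of 1.0 kcal/mol. Among 311 counted pairs that 235 reactions of the class form, the median size of a barrier's move is 0.5 kcal/mol, that of a gap's move 0.3 kcal/mol; 0.8 kcal/mol or less is the move of eight gaps in ten; the order that is called in the gas phase, in 175 pairs, stands in the conductor-like model of acetonitrile in 149, is turned round in none and is too close to call in 26; this pair is among those counted. If a further pair of this class is in question, the estimate of the gap in the conductor-like model of acetonitrile is the gap in the gas phase, to within 0.8 kcal/mol in eight cases of ten; the barriers themselves move somewhat further: 0.5 kcal/mol in the median against 0.3 kcal/mol, less than twice as far; these numbers leave aside how near the continuum model comes to the truth. This pair's gap moves by 1.0 kcal/mol, beyond the allowance of 0.8 kcal/mol; the pair's order holds: the methoxymethyl member has the lower barrier in the gas phase and in the conductor-like model of acetonitrile.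

How often such an estimate holds was counted on some computed cases of the class; for further cases it may hold less often.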